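Student: In this reaction, what sits at the reacting atoms, and which bonds change between them?

Tutor: Take the reaction as drawn: `C[CH:4](C)[C:1](=[O:2])[N-:3][N+:6](C)(C)C>>C[CH:4](C)[N:3]=[C:1]=[O:2].C[N:6](C)C`. As drawn, from left to right, this step is a Curtius-type rearrangement of an N-acyl aminimide, the carbon group passing from the acyl carbon to nitrogen as the tertiary amine leaves. The left side is one molecule, `C[CH:4](C)[C:1](=[O:2])[N-:3][N+:6](C)(C)C`, with formal charges on two neighbouring nitrogens. N3 carries the negative charge and stands between the carbonyl carbon C1 and N6. N6 carries the positive charge and bears three methyl groups. C1 holds O2 by a double bond and is also bonded to C4. C4 bears two methyl groups and one hydrogen. The right side holds two neutral molecules: the isocyanate `C[CH:4](C)[N:3]=[C:1]=[O:2]` and trimethylamine `C[N:6](C)C`. Two bonds break, N3-N6 and C4-C1. One bond forms, C4-N3, and it places C4 on the nitrogen that stood next to the acyl carbon. C1-N3 rises to a double bond. N6 leaves with its three methyl groups as the amine. Barriers are told in electronic energy, at B3LYP-D3(BJ)/def2-SVP; every barrier is taken from the reactant at its lowest located minimum; the geometries are those optimised in the gas phase, and a solvent model enters by single-point energies on them. From the gas phase to a conductor-like polarizable continuum model of acetonitrile this step's barrier goes from 30.6 kcal/mol to 36.1 kcal/mol; the shift with the change of medium is +5.5 kcal/mol. Looking at all 33 counted steps of this class, the median of the shifts is +5.1 kcal/mol, and +4.3 kcal/mol to +6.0 kcal/mol is the span of eight in ten; this step is one of the counted; it lies within that span. If a further step of this class is in question, its barrier in the gas phase plus 5.1 kcal/mol stands for the one in the conductor-like model of acetonitrile; the margin on that is 0.9 kcal/mol, the farthest that the span runs from its median; the margin speaks of the shift alone and leaves open whether the continuum model is right. For the step at hand, 30.6 kcal/mol plus 5.1 kcal/mol gives 35.7 kcal/mol, while the conductor-like model of acetonitrile gives 36.1 kcal/mol; the two lie 0.4 kcal/mol apart, inside the margin; the barrier in the gas phase, left as it is, lies 5.5 kcal/mol from the value computed in the conductor-like model of acetonitrile.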